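`C1CC1[N+:8](=[CH2:6])[O-:9].[CH2:2]=[S:4]`

Begin with the ring in which the bonds change: five reacting atoms, C6, N8, O9, C2 and S4, and you can find each of them by its label in this reaction: `C1CC1[N+:8](=[CH2:6])[O-:9].[CH2:2]=[S:4]>>C1CC1[N:8]1[CH2:6][S:4][CH2:2][O:9]1`. What are the molecules? On the left stands `C1CC1[N+:8](=[CH2:6])[O-:9]`, and beside it `[CH2:2]=[S:4]`; on the right stands `C1CC1[N:8]1[CH2:6][S:4][CH2:2][O:9]1`. As drawn, from left to right, this step is a 1,3-dipolar cycloaddition of a nitrone to a thiocarbonyl group.

Now take the left side apart, atom by atom. What does N8 carry? It bears a formal positive charge and has three neighbours: C6 through a double bond, O9 through a single bond, and one carbon of a cyclopropyl ring. O9 bears a formal negative charge and has N8 as its one neighbour. C6 is a methylene end, with two hydrogens on it. Turn to the thiocarbonyl molecule. C2 is a methylene end as well, with two hydrogens, and a double bond joins it to S4. S4 has C2 as its one neighbour. What sits on the reacting atoms, then? Each of the two carbons, C6 and C2, carries hydrogens and no other group. The cyclopropyl ring is the one substituent in the step. It stands on N8, which places it next to both C6 and O9.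

Which bonds change? Read the product and you can see how the two molecules are joined. C6-S4 forms. O9-C2 forms. That makes two new bonds, and they link the two ends of the nitrone to the two atoms of the thiocarbonyl group. C6-N8 drops to a single bond. S4-C2 drops to a single bond. N8-O9 is drawn as a single bond on both sides, and no bond breaks as drawn. What has become of the formal charges? In the product, N8 and O9 carry none. Walk round the product: from N8 to C6, from C6 to S4, from S4 to C2, from C2 to O9, and from O9 back to N8. That is a five-membered ring with one nitrogen, one oxygen, one sulfur and two carbons, and the cyclopropyl ring is still attached to N8.

Energies are electronic, at B3LYP-D3(BJ)/def2-SVP in the gas phase, counted from the complex of the two partners; how far a bond has come means the share made of its change in Wiberg bond order between the path's two ends. This step's barrier is 1.4 kcal/mol and its reaction energy -18.2 kcal/mol. At the saddle point C6-S4 measures 2.54 Å (bond order 0.31) and O9-C2 measures 2.01 Å (bond order 0.40). On the mean the two forming bonds have come 29% of their way at the saddle point; the 32 steps of its class computed alike show a median of 34%, eight of ten between 28% and 39%: this step lies at the lower edge of that span, within a point of its end. Cut in two at their median reaction energy, -15.2 kcal/mol, these steps part so: the more downhill half has its saddle points at a median of 32%, the other half at 37%: in this class the bonds have come less far at the saddle points of the more downhill steps; this step is of the more downhill half. Its class beside two others computed alike, in the order of their median reaction energies; each gives that median and the median of how far the bonds have come at the saddle points: 84 steps of the kind a gas-phase insertion of a singlet carbene into the O-H bond of a single alcohol molecule: -62.1 kcal/mol, 50%; this step's own class, 32 steps: -15.2 kcal/mol, 34%; 59 steps of the kind a retro-Diels-Alder loss of carbon dioxide from the bicyclic adduct of a 2-pyrone and an alkene: -8.5 kcal/mol, 54%. A next step of this step's class has 6 points to allow for around the class's median: eight of ten or more of its steps keep within that; less far the more downhill that next step is.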